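Start with what is drawn. The reactant `C=[CH:8][O:3][C:1](=O)/[C:4](N)=[N:6]\[H]` is a vinyl ester. The ester oxygen O3 carries the vinyl carbon C8 on one side and the carbonyl carbon C1 on the other. C1 is bonded directly to C4, and C4 bears an amino group and a double bond to N6. N6 carries the hydrogen H6. The products are `O=[C:1]=[O:3]`, `[N:6]#[C:4]N` and `C=[CH2:8]`, so one molecule is cut into three fragments. To get there, C8-H6 forms, while N6-H6 breaks, C1-C4 breaks and C8-O3 breaks. The reacting atoms H6, N6, C4, C1, O3 and C8 make a ring of six atoms at the transition state.

What would one expect from these structures alone? The forecaster reasoned that three bonds break against one that forms, so the barrier should lie above that of an ordinary hydrogen shift through such a ring. It thought that the stability of the three fragments and a push from the amino group would keep the barrier from being extreme. On the sequence, the forecaster argued that a hydrogen moving over a short distance should run ahead of the heavy atoms, so that N6-H6 would change before C1-C4. The carbon-carbon cleavage was expected to trail, which to the forecaster meant a path in two stages. The forecaster pictured the hydrogen roughly midway and the heavy-atom bonds partly broken at the top, and it concluded that the transition state would be central.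

Now follow the path from the reactant end. Two conventions come in here: unless something else is named, an energy here is an electronic energy at B3LYP-D3(BJ)/def2-SVP in the gas phase, and a barrier is counted from the minimum at the reactant end of the path, and bond orders are Wiberg bond orders in the IAO basis.

The place to look on the way up is the vinyl carbon and its two partners, the oxygen it is leaving and the hydrogen it is to receive. 26% into the stretch of the path in which the bonds change, the electronic energy at B3LYP-D3(BJ)/def2-SVP in the gas phase stands at 54.4 kcal/mol above the minimum at the reactant end of the path; C8-H6 is 1.69 Å long (bond order 0.09), N6-H6 is 1.02 Å long (0.83), C1-C4 is 1.55 Å long (0.88), C8-O3 is 1.93 Å long (0.66).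

Which bond sets the pace in the sequence? Along the path C8-H6 lags behind C8-O3, and likewise along the path C1-C4 lags behind C8-O3. For the pair that the forecast singled out, the blind forecast that N6-H6 would change before C1-C4 along the path stays open: the calculation does not settle it. As to the number of stages, the forecast that the path would run in two stages does not hold: the path runs in one stage.

Where is the top of the hill? The transition state lies at 55% of the stretch of the path in which the bonds change. The blind forecast that the transition state would be central holds: judged by how far the bond changes have come, the transition state is central.

How high is it? The path's own top corresponds to a barrier of 70.8 kcal/mol in electronic energy above the minimum at the reactant end of the path at B3LYP-D3(BJ)/def2-SVP in the gas phase. A single-point energy on the same geometries yields a barrier of 81.9 kcal/mol in electronic energy above the minimum at the reactant end of the path at ωB97M-V/def2-TZVP//B3LYP-D3(BJ)/def2-SVP in the gas phase. On the height, the blind forecast of 37.0 kcal/mol for the barrier in electronic energy above the minimum at the reactant end of the path at B3LYP-D3(BJ)/def2-SVP in the gas phase came out 33.8 kcal/mol too low.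

What remains is the far end of the path, where the things to check are the distances between the three fragments and the new bond to hydrogen on C8. 98% into the stretch of the path in which the bonds change, the electronic energy at B3LYP-D3(BJ)/def2-SVP in the gas phase stands at 29.2 kcal/mol above the minimum at the reactant end of the path; C8-H6 is 1.08 Å long (bond order 0.88), N6-H6 is 1.74 Å long (0.07), C1-C4 is 2.37 Å long (0.05), C8-O3 is 2.45 Å long (0.02).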